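The groups on and next to the reacting atoms can be read from the reaction as drawn: `O=[N+]([O-])c1cccc([C:1]([CH:2]=[C:3]=[O:5])=[O:4])c1.FC(F)(F)[CH:10]=[O:9]>>O=[N+]([O-])c1cccc([C:1]2=[CH:2][C:3](=[O:5])[O:9][C@@H:10](C(F)(F)F)[O:4]2)c1`. As drawn, from left to right, this step is a [4+2] cycloaddition of an alpha-oxoketene with a carbonyl compound to a 1,3-dioxin-4-one. In the alpha-oxoketene, C1 is a ketone carbon: it carries O4 by a double bond, a benzene ring and C2. That benzene ring bears a nitro group meta to C1 and has no other substituent. C2 carries one hydrogen and is bonded to C1 and to the ketene carbon C3, which has a double bond to C2 and another to O5. The atoms O4, C1, C2 and C3 form an open chain, with O5 as a terminal oxygen on C3. The second molecule is trifluoroacetaldehyde. Its carbonyl carbon C10 carries one hydrogen and a trifluoromethyl group, and its oxygen O9 is bonded to C10 alone. Two bonds form, and both join the two molecules: O4-C10 closes between the ketone oxygen and the aldehyde carbon, and C3-O9 closes between the ketene carbon and the aldehyde oxygen. No bond breaks as drawn. O4-C1, C2-C3 and C10-O9 each drop to a single bond, and C1-C2 rises to a double bond. The new ring has six members: O4, C1, C2, C3, O9 and C10. In it, C10 is a stereocentre bearing two oxygens, one hydrogen and the trifluoromethyl group, C1 bears the nitrophenyl ring, C2 bears its hydrogen, and C3 bears O5 as a carbonyl oxygen outside the ring. Geometries from B3LYP-D3(BJ)/def2-SVP; on them electronic energies in the gas phase, barriers from the complex of the two partners. A complex of the two molecules lies 9.9 kcal/mol below them at B3LYP-D3(BJ)/def2-SVP, and the saddle point 2.9 kcal/mol below them: counted from the separated molecules the barrier would be negative, so the barriers here count from the complex. The depth of the complex is no sharp number here: in a double-zeta basis close partners borrow each other's basis functions, and that lowers both the complex and the transition state by a few kcal/mol against the separated molecules. +3.1 kcal/mol: by so much this step's barrier moves from B3LYP-D3(BJ)/def2-SVP, 7.0 kcal/mol, to ωB97M-V/def2-TZVP, 10.1 kcal/mol. That move has a median of +3.2 kcal/mol in its class (248 steps computed alike) and runs from +2.1 kcal/mol to +3.8 kcal/mol in eight of ten: this step lies inside that span. A next step of this class computed alike: its barrier at B3LYP-D3(BJ)/def2-SVP plus the class's median, give or take 1.1 kcal/mol, is what to expect at ωB97M-V/def2-TZVP: it held in eight of ten or more of these steps. For this step too the sum came within the allowance: 10.2 kcal/mol, 0.1 kcal/mol from its barrier at ωB97M-V/def2-TZVP; without the median added the miss is 3.1 kcal/mol; this step is itself among the 248 steps counted.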